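Notes to self, for later. Start with what sits at the reacting carbons. In the ring of `O=c1[cH:3][cH:8][cH:4][cH:9]o1`, C9 is bonded to the ring oxygen and C3 to the carbonyl carbon, with C4 and C8 lying between them. In `[CH2:7]=[CH:1]c1ccc(Br)cc1`, C1 carries the bromophenyl ring and C7 is the bare methylene end of the vinyl group. The bromine stands on the ring carbon opposite the vinyl group.

Written out, the step is `O=c1o[cH:9][cH:4][cH:8][cH:3]1.Brc1ccc([CH:1]=[CH2:7])cc1>>O=C1O[C@H:9]2[CH:4]=[CH:8][C@@H:3]1[CH2:7][C@@H:1]2c1ccc(Br)cc1`.

The step drawn here, read from left to right, is a Diels-Alder reaction of a 2-pyrone with an alkene.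

Two bonds form, C3-C7 and C9-C1. In the same step C7-C1, C3-C8 and C4-C9 each drop to a single bond, and C8-C4 rises to a double bond. C3 and C9 become bridgeheads, with the carbonyl carbon and the ring oxygen as the bridge between them.

How high should the climb be? From the structures one would expect the ring to give up its stabilization and the vinyl group to give up its conjugation with the aryl ring. Building the bicyclic framework should cost energy as well. The forecaster judged the styrene a sluggish partner, so it expected a barrier above that of an activated cycloaddition. The forecaster reasoned that trading two pi bonds for two sigma bonds should release energy, but it expected less release than from a simple diene and alkene because of the stabilization given up.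

Now for numbers: energies are given in electronic energy at ωB97M-V/def2-TZVP//B3LYP-D3(BJ)/def2-SVP in the gas phase, unless something else is named, and a barrier is counted from the separated molecules. The calculation arrives at a barrier in electronic energy above the separated molecules at ωB97M-V/def2-TZVP//B3LYP-D3(BJ)/def2-SVP in the gas phase that comes to 18.7 kcal/mol. On the climb itself, the blind forecast of 27.0 kcal/mol for the barrier in electronic energy above the separated molecules at ωB97M-V/def2-TZVP//B3LYP-D3(BJ)/def2-SVP in the gas phase was 8.3 kcal/mol too high.

Next, the method question, worth keeping in one place. Keeping the structures of the saddle point and of the minima on both sides as B3LYP-D3(BJ)/def2-SVP gave them, the barrier in electronic energy above the separated molecules in the gas phase is 14.6 kcal/mol at B3LYP-D3(BJ)/def2-SVP, 18.5 kcal/mol at B3LYP-D3(BJ)/def2-TZVP, 11.4 kcal/mol at PBE0-D3(BJ)/def2-SVP and 18.7 kcal/mol at ωB97M-V/def2-TZVP. On the basis-set side, going from B3LYP-D3(BJ)/def2-SVP to B3LYP-D3(BJ)/def2-TZVP//B3LYP-D3(BJ)/def2-SVP, in electronic energy in the gas phase, raises the barrier, counted from the separated molecules, by 3.8 kcal/mol. On the functional side, going from B3LYP-D3(BJ)/def2-SVP to PBE0-D3(BJ)/def2-SVP//B3LYP-D3(BJ)/def2-SVP, in electronic energy in the gas phase, lowers the barrier, counted from the separated molecules, by 3.3 kcal/mol.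

Where does the step lead? The path closes with a reaction energy of -21.2 kcal/mol in electronic energy between the minima at the two ends of the path at ωB97M-V/def2-TZVP//B3LYP-D3(BJ)/def2-SVP in the gas phase. The smaller basis gives a reaction energy of -13.4 kcal/mol in electronic energy between the minima at the two ends of the path at B3LYP-D3(BJ)/def2-SVP in the gas phase. The calculation also has a reaction energy of -29.1 kcal/mol in electronic energy between the separate, relaxed molecules of the two sides at ωB97M-V/def2-TZVP//B3LYP-D3(BJ)/def2-SVP in the gas phase. The blind forecast of -22.0 kcal/mol for the reaction energy in electronic energy between the separate, relaxed molecules of the two sides at ωB97M-V/def2-TZVP//B3LYP-D3(BJ)/def2-SVP in the gas phase was 7.1 kcal/mol too high.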